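How high is the barrier of this step, when I keep seeing several different numbers for one saddle point?

Good question, and we can take it slowly, beginning with the drawing: `Br[C:3]([CH:9]=[CH2:1])=[CH2:5].FC(F)C[CH:6]=[O:2]>>FC(F)C[C@H:6]1[CH2:5][C:3](Br)=[CH:9][CH2:1][O:2]1`. Look at what sits on the reacting atoms. C3 carries the bromine and is bonded to both C5 and C9, and C5 and C1 are methylene ends. C6 is the aldehyde carbon, and its chain runs through a methylene group to a carbon bearing two fluorines. Two bonds form, C5-C6 and C1-O2, so a ring of six atoms closes. C6-O2 drops to a single bond, C5-C3 and C9-C1 each drop to a single bond, and C3-C9 rises to a double bond. The transition state has a ring of six reacting atoms and is exo.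

As drawn, from left to right, this step is a hetero-Diels-Alder reaction of a diene with a heterodienophile.

Before any calculation, what might a reader of these structures think? The forecaster reasoned that an aldehyde carbonyl should be a poorer partner than an alkene. It reasoned that the two fluorines should make C6 more electrophilic and should trim the climb. The forecaster thought that trading two pi bonds for two sigma bonds should release energy. It reasoned that a strong carbonyl pi bond should make that release smaller than in an all-carbon case.

Now to the calculation, and to the convention we will use: what follows is electronic energy at ωB97M-V/def2-TZVP on geometries from B3LYP-D3(BJ)/def2-SVP in the gas phase, with each barrier counted from the separated molecules, wherever nothing else is named. On that footing, the saddle point stands at a 23.5 kcal/mol barrier at ωB97M-V/def2-TZVP//B3LYP-D3(BJ)/def2-SVP in the gas phase, in electronic energy, above the separated molecules.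

The blind forecast of 28.0 kcal/mol for the barrier in electronic energy above the separated molecules at ωB97M-V/def2-TZVP//B3LYP-D3(BJ)/def2-SVP in the gas phase lies 4.5 kcal/mol over the calculated value.

Now treat that figure as the bottom rung of a ladder. On the next rung stands a 25.9 kcal/mol barrier at ωB97M-V/def2-TZVP//B3LYP-D3(BJ)/def2-SVP in the gas phase, in electronic energy with zero-point energy, above the separated molecules. Then comes a 24.9 kcal/mol barrier at ωB97M-V/def2-TZVP//B3LYP-D3(BJ)/def2-SVP in the gas phase, in enthalpy, above the separated molecules.

The free energy of activation is the free-energy difference between the saddle point and the starting molecules, the quantity that enters a rate expression. For this quantity the calculation has a 39.7 kcal/mol barrier at ωB97M-V/def2-TZVP//B3LYP-D3(BJ)/def2-SVP in the gas phase, in free energy (harmonic, 1 atm), above the separated molecules. A separate treatment of the low vibrations brings a 40.2 kcal/mol barrier at ωB97M-V/def2-TZVP//B3LYP-D3(BJ)/def2-SVP in the gas phase, in free energy (low modes after Grimme, 1 atm), above the separated molecules. A change of standard state brings a 37.8 kcal/mol barrier at ωB97M-V/def2-TZVP//B3LYP-D3(BJ)/def2-SVP in the gas phase, in free energy (harmonic, 1 M), above the separated molecules. The top rung holds a 38.3 kcal/mol barrier at ωB97M-V/def2-TZVP//B3LYP-D3(BJ)/def2-SVP in the gas phase, in free energy (low modes after Grimme, 1 M), above the separated molecules.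

That leaves the question of where the step leads. The path ends with a reaction energy of -27.5 kcal/mol at ωB97M-V/def2-TZVP//B3LYP-D3(BJ)/def2-SVP in the gas phase, in electronic energy, between the minima at the two ends of the path. The geometry method alone yields a reaction energy of -25.8 kcal/mol at B3LYP-D3(BJ)/def2-SVP in the gas phase, in electronic energy, between the minima at the two ends of the path. The two sides also show a reaction energy of -31.5 kcal/mol at ωB97M-V/def2-TZVP//B3LYP-D3(BJ)/def2-SVP in the gas phase, in electronic energy, between the separate, relaxed molecules of the two sides.

The blind forecast of -18.0 kcal/mol for the reaction energy in electronic energy between the separate, relaxed molecules of the two sides at ωB97M-V/def2-TZVP//B3LYP-D3(BJ)/def2-SVP in the gas phase lies 13.5 kcal/mol over the calculated value.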